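The question is which bonds the step `c1ccc([C:8]#[N+:7][CH2-:2])cc1.C[C@H](Br)[CH:4]=[O:9]>>C[C@H](Br)[C@@H:4]1[C:8](c2ccccc2)=[N:7][CH2:2][O:9]1` makes and loses, and what correction the calculation attaches to it. C8 of `[CH2-:2][N+:7]#[C:8]c1ccccc1` carries a phenyl group and is triply bonded to N7, which has a formal positive charge; next to N7 stands C2, a methylene end with a formal negative charge. The partner `C[C@H](Br)[CH:4]=[O:9]` is an aldehyde: C4 is the carbonyl carbon, doubly bonded to O9, and it holds one hydrogen and stands next to a carbon bearing a bromine atom and a methyl group. The step drawn here, read from left to right, is a 1,3-dipolar cycloaddition of a nitrile ylide to a carbonyl group. The product `C[C@H](Br)[C@H:4]1[O:9][CH2:2][N:7]=[C:8]1c1ccccc1` is one molecule, and it contains a five-membered ring made of C4, C8, N7, C2 and O9. Two bonds form: C8-C4 joins the phenyl-bearing carbon of the ylide to the carbonyl carbon, and C2-O9 joins the methylene end to the carbonyl oxygen. C4-O9 drops to a single bond. The carbon-nitrogen triple bond of the ylide is a double bond in the product. The formal charges on N7 and C2 are gone in the product. C4 is drawn as a stereocentre in the product, with a defined configuration. The level is B3LYP-D3(BJ)/def2-SVP in the gas phase, for geometries and harmonic frequencies too; both reaction energies are taken between the separate, relaxed molecules of the two sides, the reactant side's energy being taken off the product side's; the class is one in which two molecules become one. The electronic reaction energy of this step, -58.7 kcal/mol, becomes -53.0 kcal/mol with zero-point energy: the correction amounts to +5.7 kcal/mol. Every vibration keeps some energy even at absolute zero, its zero-point energy; two molecules end as one, so free motion has turned into further vibrations, and the product side holds more zero-point energy. Taking every class together, over 22,029 computed steps in which two molecules become one, none larger than 28 non-hydrogen atoms, the corrections have their median at +4.5 kcal/mol; +3.4 kcal/mol to +5.6 kcal/mol holds four in five; so a step of no known class is estimated by its electronic reaction energy plus 4.5 kcal/mol, with 1.1 kcal/mol as the margin. That count is mostly of cycloadditions, though, and a whole class of any kind can lie outside its margin. Within the class, over 51 counted steps, the correction has its median at +6.0 kcal/mol; +5.6 kcal/mol to +6.6 kcal/mol holds four of five; this step lies inside that range. For a further step of the class: add 6.0 kcal/mol to its electronic reaction energy to obtain the one with zero-point energy; margin 0.6 kcal/mol, that range's farthest reach from its median; the two margins come from how far the corrections scatter; the error of the level itself is in neither. Worked on this step, the rule by the count of molecules gives -54.2 kcal/mol; computed: -53.0 kcal/mol; 1.2 kcal/mol apart, outside the count's margin of 1.1 kcal/mol. The class's rule on this step: -58.7 kcal/mol plus 6.0 kcal/mol gives -52.7 kcal/mol, 0.3 kcal/mol from the computed -53.0 kcal/mol, inside the class's margin of 0.6 kcal/mol; on this step the class's rule is the closer of the two.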